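Begin at the reactant end of the path, before any bond has started to change, and read the labelled drawing like any other structure on a group-meeting slide: `COC[C@:9]12[CH:5]=[CH:6][C@H:11]([CH2:1][CH2:8]1)[C:10](C#N)=[C:7]2C#N>>COC[c:9]1[cH:5][cH:6][cH:11][c:10](C#N)[c:7]1C#N.[CH2:1]=[CH2:8]`. As drawn, from left to right, this step is a retro-Diels-Alder loss of an alkene from a bicyclooctadiene to an arene.

Take the starting material apart by hand. C9 and C11 are the two bridgehead carbons, and three two-carbon bridges run between them. One bridge is C5 and C6, joined by a double bond, with C5 bonded to C9 and C6 bonded to C11. The second is C7 and C10, also joined by a double bond, with C7 bonded to C9 and C10 bonded to C11. The third is C8 and C1, two methylene carbons joined by a single bond, with C8 bonded to C9 and C1 bonded to C11.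

Now the groups. C9 carries a methoxymethyl group, so it has no hydrogen. C11, the other bridgehead, carries one hydrogen and nothing else. C7 and C10 each carry a cyano group, which puts one cyano group next to each bridgehead. C5 and C6 carry one hydrogen each. C1 and C8 carry two hydrogens each and no substituent. The two ends of the departing bridge are therefore alike, while the two bridgeheads they are attached to are different.

Next, the bookkeeping. Two bonds break, C9-C8 and C11-C1, and no new bond appears between atoms that were unconnected. C1-C8 rises to a double bond, and that bridge leaves as ethylene, `C=C`. The six-membered ring of C9, C5, C6, C11, C10 and C7 stays in one piece and becomes a benzene ring. Its single bonds C9-C5, C9-C7, C6-C11 and C11-C10 gain double-bond character, and its double bonds C5-C6 and C10-C7 give up part of theirs. The product is `COC[c:9]1[cH:5][cH:6][cH:11][c:10](C#N)[c:7]1C#N`. In it the methoxymethyl group sits on C9 and the cyano groups on C7 and C10, three neighbouring ring carbons in a row, while C5, C6 and C11 each carry one hydrogen.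

Energies are electronic, at B3LYP-D3(BJ)/def2-SVP in the gas phase, counted from the minimum at the reactant end of the path; how far a bond has come means the share made of its change in Wiberg bond order between the path's two ends. This step's barrier is 29.0 kcal/mol and its reaction energy -3.1 kcal/mol. The saddle point has C9-C8 at 2.12 Å (bond order 0.45) and C11-C1 at 2.10 Å (bond order 0.47). The 108 steps of its class, computed alike, have a median of 51% for how far the two breaking bonds have come at the saddle point, and eight of ten lie between 49% and 52%; here it is 51% on the mean: this step lies at that median. Of these steps the half with a reaction energy of -5.2 kcal/mol or under has its saddle points at a median of 50%, the other half at 52%: in this class the bonds have come less far at the saddle points of the more downhill steps; this step is of the less downhill half. The 116 classes computed alike, cut in three by their median reaction energies: in the most downhill third (-107.7 kcal/mol to -31.9 kcal/mol) the classes' saddle points lie at a median of 27%, in the middle third at 40%, in the third at the uphill end (-6.0 kcal/mol to +37.8 kcal/mol) at 51%; this step's class, at -5.2 kcal/mol, is of the last third; for related steps textbooks know this direction, the more downhill the earlier the saddle point, as the Hammond postulate. A next step of this step's class has 2 points to allow for around the class's median: eight of ten or more of its steps keep within that; less far the more downhill that next step is.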